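`C1CC1[N+:6](=[CH2:7])[O-:2].C[C:3](C)=[CH:8][N+](=O)[O-]`

N6 carries the cyclopropyl group beside O2 and the methylene end C7; on the other partner, C3 bears two methyl groups and C8 bears the nitro group and one hydrogen: `C1CC1[N+:6](=[CH2:7])[O-:2].C[C:3](C)=[CH:8][N+](=O)[O-]>>C[C:3]1(C)[O:2][N:6](C2CC2)[CH2:7][C@@H:8]1[N+](=O)[O-]`. The step drawn here, read from left to right, is a 1,3-dipolar cycloaddition of a nitrone to an alkene. The bonds C7-C8 and O2-C3 form, and a five-membered ring of O2, N6, C7, C8 and C3 closes. C7-N6 and C8-C3 each drop to a single bond.

From these structures the forecaster reasoned that the nitro group on C8 would give a favourable electronic match with the nitrone. Against this, the two methyl groups on C3 should make the closure of O2-C3 costly. The forecaster pictured a barrier set by these two opposing effects. Trading two pi bonds for two sigma bonds and forming a ring should release energy. The forecaster thought that lost conjugation between the nitro group and the former double bond would trim that release, and that the quaternary centre at C3 would trim it further.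

The question now is how high the saddle point stands, and the answer depends on the kind of energy quoted. Unless something else is named, an energy here is an electronic energy at ωB97M-V/def2-TZVP on geometries from B3LYP-D3(BJ)/def2-SVP in the gas phase and a barrier is counted from the separated molecules. The path computed for this step runs through the exo saddle point, though the endo one is lower in energy. Bare electronic energy is the starting kind, where the calculation gives a barrier of 9.9 kcal/mol at ωB97M-V/def2-TZVP//B3LYP-D3(BJ)/def2-SVP in the gas phase, in electronic energy, above the separated molecules. On the height of this climb, the blind forecast of 13.0 kcal/mol for the barrier in electronic energy above the separated molecules at ωB97M-V/def2-TZVP//B3LYP-D3(BJ)/def2-SVP in the gas phase turned out 3.1 kcal/mol too high. The first correction brings a barrier of 11.4 kcal/mol at ωB97M-V/def2-TZVP//B3LYP-D3(BJ)/def2-SVP in the gas phase, in electronic energy with zero-point energy, above the separated molecules. Enthalpy comes next, with a barrier of 10.8 kcal/mol at ωB97M-V/def2-TZVP//B3LYP-D3(BJ)/def2-SVP in the gas phase, in enthalpy, above the separated molecules. The step to free energy follows: going from electronic energy to free energy (harmonic, 1 atm) at B3LYP-D3(BJ)/def2-SVP in the gas phase raises the barrier, counted from the separated molecules, by 14.9 kcal/mol. That treatment yields a barrier of 24.8 kcal/mol at ωB97M-V/def2-TZVP//B3LYP-D3(BJ)/def2-SVP in the gas phase, in free energy (harmonic, 1 atm), above the separated molecules. Handling the low modes after Grimme leaves a barrier of 25.2 kcal/mol at ωB97M-V/def2-TZVP//B3LYP-D3(BJ)/def2-SVP in the gas phase, in free energy (low modes after Grimme, 1 atm), above the separated molecules.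

A standard state names the pressure or concentration at which each species is taken to stand when its free energy is counted, a fixed pressure for a gas and a fixed concentration for a dissolved species. Referred to concentration, the harmonic treatment gives a barrier of 22.9 kcal/mol at ωB97M-V/def2-TZVP//B3LYP-D3(BJ)/def2-SVP in the gas phase, in free energy (harmonic, 1 M), above the separated molecules. The Grimme treatment there gives a barrier of 23.3 kcal/mol at ωB97M-V/def2-TZVP//B3LYP-D3(BJ)/def2-SVP in the gas phase, in free energy (low modes after Grimme, 1 M), above the separated molecules.

The path ends with a reaction energy of -26.7 kcal/mol at ωB97M-V/def2-TZVP//B3LYP-D3(BJ)/def2-SVP in the gas phase, in electronic energy, between the minima at the two ends of the path. The same minima give a reaction energy of -18.9 kcal/mol at B3LYP-D3(BJ)/def2-SVP in the gas phase, in electronic energy, between the minima at the two ends of the path. The separated molecules give a reaction energy of -36.1 kcal/mol at ωB97M-V/def2-TZVP//B3LYP-D3(BJ)/def2-SVP in the gas phase, in electronic energy, between the separate, relaxed molecules of the two sides. The blind forecast of -27.0 kcal/mol for the reaction energy in electronic energy between the separate, relaxed molecules of the two sides at ωB97M-V/def2-TZVP//B3LYP-D3(BJ)/def2-SVP in the gas phase turned out 9.1 kcal/mol too high.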